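On seeing the structures, the forecaster thought of a hydrogen hopping between two neighbours. The starting material `C1=C[C@H]2[NH:7][C@H:1]2C1` is a bicyclic amine whose three-membered ring holds N7 and C1 side by side. In the product `C1=C[C@H]2[NH2+:7][C-:1]2C1` the nitrogen carries a formal positive charge and C1 a formal negative one. Labelled, the step is `C1=C[C@H]2[NH:7][C@H:1]2C1>>C1=C[C@H]2[NH2+:7][C-:1]2C1`. C1-H1 breaks and N7-H1 forms, and every other bond is drawn the same on both sides.

Now the reasoning, kept short for later. The forecaster pictured a tight triangle of C1, N7 and H1 at the saddle point. It reasoned that the angle at the migrating hydrogen would be strongly bent, and that such a bent transfer should be costly. The forecaster argued that the product would lie high in energy, since its two charges would have no solvent and no delocalizing group to help them. The forecaster held that the lone pair on nitrogen would be poorly placed to take up the hydrogen, and that the small ring would leave it no room to adjust. The forecaster concluded that the climb should be very costly. From the expected energy of the product it inferred that the saddle point should look like the product, and that it should come late on the path. On geometry, the forecaster expected the bond from carbon to hydrogen to be clearly stretched, and it expected the bond from nitrogen to hydrogen to be close to finished.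

Next, what the calculation gives, geometry before energy. The reacting atoms form a ring of three atoms at the transition state, and the calculation puts the distances there at 1.19 Å for N7-H1 and 1.37 Å for C1-H1 at the transition state. For reference, the end points of the path have C1-H1 at 1.09 Å at the reactant end of the path and N7-H1 at 1.02 Å at the product end of the path.

A note on definitions for what comes next: bond orders are Wiberg bond orders in the IAO basis and charges are IAO charges, at B3LYP-D3(BJ)/def2-SVP. The calculation finds N7-H1 with a bond order of 0.49 at the transition state and C1-H1 with a bond order of 0.41. As for progress, the two forming and breaking bonds have made 55% of their change in bond order on average. The calculation also gives a synchronicity of 0.98 at the transition state, and along the path the bonds change in one stage. The charges at the saddle point come out as C1 with a charge of -0.21 e at the transition state and H1 with a charge of 0.26 e.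

Energies need their convention: barriers are counted from the minimum at the reactant end of the path; unless something else is named they are given in electronic energy, in the gas phase, at ωB97M-V/def2-TZVP//B3LYP-D3(BJ)/def2-SVP. The calculation gives a 65.2 kcal/mol barrier in electronic energy above the minimum at the reactant end of the path at ωB97M-V/def2-TZVP//B3LYP-D3(BJ)/def2-SVP in the gas phase. The step as a whole comes with a reaction energy of 50.2 kcal/mol in electronic energy between the minima at the two ends of the path at ωB97M-V/def2-TZVP//B3LYP-D3(BJ)/def2-SVP in the gas phase.

Now the guesses, item by item. On the height: the blind forecast of 62.0 kcal/mol for the barrier in electronic energy above the minimum at the reactant end of the path at ωB97M-V/def2-TZVP//B3LYP-D3(BJ)/def2-SVP in the gas phase came out 3.2 kcal/mol too low. On the forming bond: the blind forecast of 1.22 Å for N7-H1 at the transition state came out 0.03 Å too long, which counts as a hit. On the breaking bond: the forecast of 1.38 Å for C1-H1 came out 0.01 Å too long, which counts as a hit. On where the saddle point sits: the blind forecast that the transition state would be late does not hold: this is a central transition state.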